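Student: What has to happen in `CCC[C:3]1=[CH:8][CH2:1][S:2][CH:5]=[CH:7]1>>CCC/[C:3]([CH:8]=[CH2:1])=[CH:7]/[CH:5]=[S:2]`, and how high is the barrier from one level of theory to the next?

Tutor: Start with the bonds. S2-C1 breaks, and it is the one bond drawn as breaking; no new bond forms between atoms that were apart. Around the ring the rest rearranges. C1-C8 rises to a double bond, C3-C7 rises to a double bond, and S2-C5 rises to a double bond. C8-C3 drops to a single bond, and C7-C5 drops to a single bond. The drawn ring has six atoms, and the propyl chain on C3 stays on that atom in the open chain. The step drawn here, read from left to right, is a six-electron ring opening of a 2H-thiopyran, in which the bond from sulfur to the saturated ring carbon breaks, to an open-chain thiocarbonyl compound with a cis middle double bond.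

A number for this step needs a saddle point between those two structures. The saddle point and the minima on both sides were optimised at B3LYP-D3(BJ)/def2-SVP in the gas phase. Every other level below is a single point on those same geometries. Two questions stay open. How high is the barrier at the geometry's own level? And how far does that number differ when other levels are applied to the same structures?

Energies are given in electronic energy at B3LYP-D3(BJ)/def2-SVP in the gas phase and a barrier is counted from the reactant at its lowest located minimum, unless something else is named. The ring opening has a barrier that comes to 24.1 kcal/mol above the reactant at its lowest located minimum, in electronic energy at B3LYP-D3(BJ)/def2-SVP in the gas phase. From ring to open chain, the calculation finds a 14.1 kcal/mol reaction energy between the reactant and the product, each at its lowest located minimum, in electronic energy at B3LYP-D3(BJ)/def2-SVP in the gas phase.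

Next comes a single point on the same structures. With it, the step has a barrier that comes to 23.8 kcal/mol above the reactant at its lowest located minimum, in electronic energy at B3LYP/def2-SVP//B3LYP-D3(BJ)/def2-SVP in the gas phase. The same level yields a 12.3 kcal/mol reaction energy between the reactant and the product, each at its lowest located minimum, in electronic energy at B3LYP/def2-SVP//B3LYP-D3(BJ)/def2-SVP in the gas phase. Going from B3LYP-D3(BJ)/def2-SVP to B3LYP/def2-SVP//B3LYP-D3(BJ)/def2-SVP, in electronic energy in the gas phase, moves the barrier, counted from the reactant at its lowest located minimum, by 0.3 kcal/mol: the two values count as about the same.

One more single point remains on those structures. Here the ring opening has a barrier that comes to 30.8 kcal/mol above the reactant at its lowest located minimum, in electronic energy at ωB97X-D/def2-TZVP//B3LYP-D3(BJ)/def2-SVP in the gas phase. For the whole step there is a 17.9 kcal/mol reaction energy between the reactant and the product, each at its lowest located minimum, in electronic energy at ωB97X-D/def2-TZVP//B3LYP-D3(BJ)/def2-SVP in the gas phase. Going from B3LYP-D3(BJ)/def2-SVP to ωB97X-D/def2-TZVP//B3LYP-D3(BJ)/def2-SVP, in electronic energy in the gas phase, raises the barrier, counted from the reactant at its lowest located minimum, by 6.7 kcal/mol.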